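`C[SiH:3](C)[O:8]/[CH:9]=[CH:7]\[C:5](C1CCC1)=[O:6]`

Start with what sits on the reacting atoms. Si3 carries two methyl groups and a hydrogen, and its remaining bond goes to O8. O8 sits on C9, an alkene carbon with one hydrogen, and C9 is double-bonded to C7. C7 also has one hydrogen, and its other neighbour is C5. C5 carries the cyclobutyl group and is a carbonyl carbon, with O6 as its oxygen. So the two oxygens stand at the two ends of the chain O8, C9, C7, C5, O6, one with silicon on it and one bare. As drawn, the reaction is `C[SiH:3](C)[O:8]/[CH:9]=[CH:7]\[C:5](C1CCC1)=[O:6]>>C[SiH:3](C)[O:6]/[C:5](C1CCC1)=[CH:7]\[CH:9]=[O:8]`. The step drawn here, read from left to right, is a 1,5-shift of a silyl group between the two oxygens of a silyl enol ether of a 1,3-dicarbonyl compound.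

Now compare the two sides. O6-Si3 forms and O8-Si3 breaks, so the silyl group has changed oxygen. C9-O8 rises to a double bond and O6-C5 drops to a single bond, so the carbonyl has moved to the other end of the chain. C5-C7 rises to a double bond and C7-C9 drops to a single bond. On the right, C9 is an aldehyde carbon, and C5 holds O6, the cyclobutyl group and the double bond to C7. The cyclobutyl group stays on C5 on both sides, and the hydrogen and the two methyl groups stay on Si3.

In what comes next, energies are given in electronic energy at B3LYP-D3(BJ)/def2-SVP in the gas phase, unless something else is named, and a barrier is counted from the minimum at the reactant end of the path. Likewise, by bond order is meant the Wiberg bond order in the IAO basis, by charge the IAO charge.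

Where on the path does the transition state lie? The transition state lies at 49% of the stretch of the path in which the bonds change. Judged by how far the bond changes have come, the transition state is central. Look at Si3 and its two oxygens there: at 49% of the stretch of the path in which the bonds change the electronic energy at B3LYP-D3(BJ)/def2-SVP in the gas phase is 7.7 kcal/mol above the minimum at the reactant end of the path, with O6-Si3 at 1.94 Å (bond order 0.46), O8-Si3 at 1.93 Å (0.45).

How much energy does the crossing cost? The calculation gives a barrier of 7.7 kcal/mol in electronic energy above the minimum at the reactant end of the path at B3LYP-D3(BJ)/def2-SVP in the gas phase. Beside it stands a barrier of 7.6 kcal/mol in electronic energy above the minimum at the reactant end of the path at ωB97M-V/def2-TZVP//B3LYP-D3(BJ)/def2-SVP in the gas phase.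

Do the bonds change together or one after the other? Along the path the bonds change in one stage. At Si3, O6-Si3 is half changed at 41% of the stretch of the path in which the bonds change, and O8-Si3 is half changed at 59% of that stretch.

Now take O6-Si3 and O8-Si3 once more: at 99% of the stretch of the path in which the bonds change the electronic energy at B3LYP-D3(BJ)/def2-SVP in the gas phase is 1.6 kcal/mol above the minimum at the reactant end of the path, with O6-Si3 at 1.74 Å (bond order 0.68), O8-Si3 at 2.60 Å (0.09). At 99% of that stretch the path is not yet at its end: the energy there lies 2.8 kcal/mol above the minimum at the product end of the path. The step comes out with a reaction energy of -1.2 kcal/mol in electronic energy between the minima at the two ends of the path at B3LYP-D3(BJ)/def2-SVP in the gas phase.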